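I start at the far end of the drawing. `[Pd+:4](<-[P:2](C)(C)C)(<-[OH:5][B-:6]1([c:1]2ccc(F)cc2)OCCO1)[c:3]1c(C(F)(F)F)nn(CC(=O)N2CCN(c3ccc(cc3)C(F)(F)F)CC2)c1C>>[Pd:4]([c:3]1c(C(F)(F)F)nn(c1C)CC(=O)N1CCN(CC1)c1ccc(C(F)(F)F)cc1)(<-[OH:5][B:6]1OCCO1)(<-[P:2](C)(C)C)[c:1]1ccc(cc1)F` I walk in from the trifluoromethyl group on the benzene ring, through the piperazine ring, along the amide and its methylene, and onto the pyrazole ring. A trifluoromethyl group and a methyl group flank C3, and C3 takes me to Pd4. Pd4 carries trimethylphosphine through P2. O5 carries a hydrogen and links Pd4 to B6. B6 sits in a glycol ring and holds the fluorophenyl ring through C1. At the start C1 is bound to B6 and already reaches the fourth site on Pd4. The step is an aryl transfer from boron to palladium (a transmetalation). The bond Pd4-C1 is completed, and C1-B6 is lost. The origin of the energies and coordinates is the neural network potential OrbMol v2.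

The forecaster saw a cationic square-planar palladium whose ring through O5, B6 and C1 was already assembled, and judged that little reorganisation was needed and that no ligand had to leave. The boronate was anionic, the forecaster reasoned, and the B6-C1 bond was electron-rich, polarised towards the aryl group and pulled on by the electron-poor metal. Oxygen donation from the glycol ring was thought to help departure and to leave a neutral boron species held through O5. The para fluorine was judged to change little, the trifluoromethyl group on the pyrazole ring to help a little by making palladium more electrophilic, and the amide tail to stand aside as a spectator. The main cost, in the forecaster's view, lay in the strain of the tight ring and the weak site opposite the phosphine, which was thought to keep the forming bond long. That reasoning led to a moderate barrier. At the saddle point the forecaster pictured C1 bridging Pd4 and B6 in a fairly central transition state, with the forming bond still stretched beyond its final length and the breaking bond partly pulled out.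

I turn to the calculation. Barriers count from the first minimum, in gas-phase electronic energy. The path gives a climb of 11.3 kcal/mol to the saddle point. The path was followed from a single starting conformer. The guess for the barrier, 12.0 kcal/mol, lay 0.7 kcal/mol too high. The potential approximates ωB97M-V/def2-TZVPD. The step ends 1.0 kcal/mol below its start, and I read a return barrier of 12.3 kcal/mol.

I look at the forming bond first. At the outset Pd4-C1 is 2.32 Å, at the top 2.15 Å, at the finish 2.04 Å. The guess of 2.23 Å for the forming bond at the transition state came out 0.08 Å too long. Then I take the breaking bond. At the outset C1-B6 is 1.64 Å, at the top 2.00 Å. For the breaking bond at the transition state the guess was 1.85 Å, 0.15 Å too short. Now I go round the metal. At the top C1 stands opposite P2, and O5 opposite C3. The angle C1-Pd4-O5 reads 81° at the top, against 70° at the outset and 90° at the finish. At the outset Pd4-O5 is 2.10 Å, at the top 2.14 Å, and at the outset Pd4-C3 is 1.98 Å, at the top 1.98 Å, at the finish 1.97 Å. Last, I check the oxygen on boron. At the outset B6-O5 is 1.57 Å, at the top 1.46 Å, at the finish 1.39 Å. No further arrangement of the groups round palladium was computed.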